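`CC(C)(C)O[C:2]([S:1][CH2:9][CH:4]=[CH2:6])=[CH2:3]`

A: Start with the bonds. C3-C6 forms and S1-C9 breaks; that is all the making and breaking there is in `CC(C)(C)O[C:2]([S:1][CH2:9][CH:4]=[CH2:6])=[CH2:3]>>CC(C)(C)O[C:2](=[S:1])[CH2:3][CH2:6][CH:4]=[CH2:9]`.

B: And the bonds between them?

A: Read them off the drawings. C2-S1 rises to a double bond and C9-C4 rises to a double bond. C3-C2 drops to a single bond and C4-C6 drops to a single bond. The reactant `CC(C)(C)O[C:2]([S:1][CH2:9][CH:4]=[CH2:6])=[CH2:3]` carries an allyl group on sulfur and a methylene end on C2. The product `CC(C)(C)O[C:2](=[S:1])[CH2:3][CH2:6][CH:4]=[CH2:9]` has the sulfur doubly bonded to C2 and the allyl group attached through C6. The tert-butoxy group stays on C2 throughout.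

B: So S1, C2, C3, C6, C4 and C9 all take part. What shape do they adopt at the saddle point?

A: At the saddle point the reacting atoms form a ring of six atoms, and the shape is a boat. That geometry, and the minima on both sides of it, were optimised at B3LYP-D3(BJ)/def2-SVP in the gas phase.

B: Then every other level is a single point on those geometries. How high is the barrier at the geometry's own level? What does each of the others give? And what does the reaction energy come to at each?

A: One convention before any energy: unless something else is named, an energy here is an electronic energy at B3LYP-D3(BJ)/def2-SVP in the gas phase, and a barrier is counted from the reactant at its lowest located minimum. With that settled, the optimisation level yields a barrier in electronic energy above the reactant at its lowest located minimum at B3LYP-D3(BJ)/def2-SVP in the gas phase that comes to 19.5 kcal/mol.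

B: Keep that name and take the other basis set next.

A: There the climb is a barrier in electronic energy above the reactant at its lowest located minimum at B3LYP-D3(BJ)/def2-TZVP//B3LYP-D3(BJ)/def2-SVP in the gas phase that comes to 20.8 kcal/mol.

B: Then the remaining three, one after another.

A: The third level returns a barrier in electronic energy above the reactant at its lowest located minimum at PBE0-D3(BJ)/def2-SVP//B3LYP-D3(BJ)/def2-SVP in the gas phase that comes to 21.6 kcal/mol. The fourth has a barrier in electronic energy above the reactant at its lowest located minimum at M06-2X/def2-TZVP//B3LYP-D3(BJ)/def2-SVP in the gas phase that comes to 26.2 kcal/mol. For the fifth, the result is a barrier in electronic energy above the reactant at its lowest located minimum at ωB97X-D/6-311+G(d,p)//B3LYP-D3(BJ)/def2-SVP in the gas phase that comes to 27.2 kcal/mol.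

B: Now the reaction energies, in that order of levels.

A: For the optimisation level we have a reaction energy of -19.3 kcal/mol in electronic energy between the separate, relaxed molecules of the two sides at B3LYP-D3(BJ)/def2-SVP in the gas phase. Next stands a reaction energy of -15.9 kcal/mol in electronic energy between the separate, relaxed molecules of the two sides at B3LYP-D3(BJ)/def2-TZVP//B3LYP-D3(BJ)/def2-SVP in the gas phase. Then comes a reaction energy of -20.3 kcal/mol in electronic energy between the separate, relaxed molecules of the two sides at PBE0-D3(BJ)/def2-SVP//B3LYP-D3(BJ)/def2-SVP in the gas phase. After it we find a reaction energy of -15.8 kcal/mol in electronic energy between the separate, relaxed molecules of the two sides at M06-2X/def2-TZVP//B3LYP-D3(BJ)/def2-SVP in the gas phase. The list closes with a reaction energy of -18.3 kcal/mol in electronic energy between the separate, relaxed molecules of the two sides at ωB97X-D/6-311+G(d,p)//B3LYP-D3(BJ)/def2-SVP in the gas phase.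

B: What remains is each barrier set against the one at the geometry's own level. Which way, and by how much?

A: Level by level again. In electronic energy in the gas phase, the change from B3LYP-D3(BJ)/def2-SVP to B3LYP-D3(BJ)/def2-TZVP//B3LYP-D3(BJ)/def2-SVP raises the barrier, counted from the reactant at its lowest located minimum, by 1.3 kcal/mol.

B: And the next?

A: In electronic energy in the gas phase, the change from B3LYP-D3(BJ)/def2-SVP to PBE0-D3(BJ)/def2-SVP//B3LYP-D3(BJ)/def2-SVP raises the barrier, counted from the reactant at its lowest located minimum, by 2.1 kcal/mol.

B: The last two?

A: In electronic energy in the gas phase, the change from B3LYP-D3(BJ)/def2-SVP to M06-2X/def2-TZVP//B3LYP-D3(BJ)/def2-SVP raises the barrier, counted from the reactant at its lowest located minimum, by 6.8 kcal/mol. In electronic energy in the gas phase, the change from B3LYP-D3(BJ)/def2-SVP to ωB97X-D/6-311+G(d,p)//B3LYP-D3(BJ)/def2-SVP raises the barrier, counted from the reactant at its lowest located minimum, by 7.7 kcal/mol.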